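A: The forecaster thought at once of a four-centre fragmentation on seeing `C=[C:2]([O:6]C)[CH:3](C)[N:4]=O`. The drawn structures give the frame. O6 sits on C2, N4 sits on C3, and C2 and C3 are neighbours, so the reacting atoms can only close a ring of four.

B: And the products?

A: They are `C=[C:2]=[CH:3]C` and `C[O:6][N:4]=O`. C2-O6 breaks, C3-N4 breaks, and O6-N4 forms.

B: What did the forecaster make of the groups?

A: The forecaster reasoned that the lone pairs on O6 could begin to bind N4 while O6 was still attached to C2. It thought that attack of O6 on N4 would be the driving motion. The forecaster judged the link from C3 to the nitroso group to be weak.

B: That should help the barrier. What would count against it?

A: The forecaster argued that a four-centre shift would be unfavourable in orbital terms and would be forced into a tight geometry. It reasoned that the tight ring would outweigh the help from the weak link.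

B: And the look of the transition state?

A: The forecaster expected breaking and forming to run fairly evenly. One would then expect both bonds to the migrating oxygen to be partial bonds at the saddle point. The forecaster assumed that the overall energy change would be small, so the saddle point should lie in the middle of the path.

B: Then geometry. How long is the new bond at the saddle point?

A: The calculation gives O6-N4 at 1.87 Å at the transition state, against O6-N4 at 1.41 Å at the product end of the path. On that length, the blind forecast of 1.85 Å for O6-N4 at the transition state came out 0.02 Å too short, which counts as a hit.

B: And the bond from C2 to the methoxy oxygen?

A: It starts with C2-O6 at 1.35 Å at the reactant end of the path, and the calculation puts C2-O6 at 2.07 Å at the transition state. On that length, the forecast of 1.95 Å for C2-O6 came out 0.12 Å too short, which counts as a hit.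

B: Which motion carries the system over the top?

A: The saddle point has a single imaginary frequency of 449i cm-1, and C2-O6 makes up 73% of the stretching of the three forming and breaking bonds in the imaginary mode. By that measure, the guess that attack of O6 on N4 would be the driving motion does not hold.

B: How far have the bonds come?

A: A word on the measure: the bond orders are of Wiberg's kind, in the IAO basis and the charges are IAO charges, at B3LYP-D3(BJ)/def2-SVP. By that measure O6-N4 stands at 50% of its change in bond order at the transition state, and C2-O6 stands at 75% of its change in bond order. For the third bond, C3-N4 stands at 65% of its change in bond order. Breaking and forming thus run less evenly than the forecaster expected, with breaking ahead. Over the set, the three forming and breaking bonds have made 63% of their change in bond order on average.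

B: Where does that place the saddle point on the path?

A: On the position, the blind forecast that the transition state would be central does not hold: the transition state is late.

B: Now the energies. By what convention?

A: For the energies, what follows is electronic energy at ωB97M-V/def2-TZVP on geometries from B3LYP-D3(BJ)/def2-SVP in the gas phase wherever nothing else is named, with each barrier counted from the minimum at the reactant end of the path. From end to end the calculation gives a 33.3 kcal/mol reaction energy in electronic energy between the minima at the two ends of the path at ωB97M-V/def2-TZVP//B3LYP-D3(BJ)/def2-SVP in the gas phase. At this level, the overall energy change is larger than the forecaster assumed.

B: And the height of the saddle point?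

A: The calculation gives a barrier in electronic energy above the minimum at the reactant end of the path at ωB97M-V/def2-TZVP//B3LYP-D3(BJ)/def2-SVP in the gas phase that comes to 78.2 kcal/mol. On the barrier, the blind forecast of 42.0 kcal/mol for the barrier in electronic energy above the minimum at the reactant end of the path at ωB97M-V/def2-TZVP//B3LYP-D3(BJ)/def2-SVP in the gas phase came out 36.2 kcal/mol too low.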